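In `C1O[C@H:4]1[C:3](=[O:9])[NH2:1]` the carbon C4 belongs to a three-membered ring made of two carbons and one oxygen, and it bears one hydrogen. Outside the ring C4 is joined to the carbonyl carbon C3. That carbon carries the oxygen O9 through a double bond and the amino nitrogen N1 through a single bond. In the product `C1O[C@H:4]1[O+:9]=[C-:3][NH2:1]` the small ring is still there, but C4 is now attached to O9, and O9 stands between C4 and C3. As drawn, O9 bears a positive formal charge and C3 a negative one, and C3 keeps only two neighbours, O9 and N1. The whole step is `C1O[C@H:4]1[C:3](=[O:9])[NH2:1]>>C1O[C@H:4]1[O+:9]=[C-:3][NH2:1]`.

Reading the two drawings side by side, C3-C4 breaks and O9-C4 forms. The ring carbon therefore moves from one end of the carbonyl group to the other. The atoms C3, C4 and O9 make up a three-membered ring at the transition state, and N1 lies outside that ring.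

Several things are open. How high does the energy stand along this shift? Where on the path does the transition state lie? How long are the two bonds at C4 on either side of it, and do the bond changes come in one stage or in several?

Two conventions are needed for the walk along the path. For the energies, barriers are counted from the minimum at the reactant end of the path; unless something else is named they are given in electronic energy, in the gas phase, at B3LYP-D3(BJ)/def2-SVP. For the bonding, bond orders are Wiberg bond orders in the IAO basis and charges are IAO charges.

The place to look on the reactant side is the triangle C3, C4, O9, with its old bond and its new contact: at 22% of the stretch of the path in which the bonds change the electronic energy at B3LYP-D3(BJ)/def2-SVP in the gas phase is 93.9 kcal/mol above the minimum at the reactant end of the path, with O9-C4 at 1.82 Å (bond order 0.25), C3-C4 at 1.73 Å (0.73).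

Next comes the question of where the top of the profile sits. In the calculation, the transition state comes at 39% of the stretch of the path in which the bonds change. In terms of bonding, judged by how far the bond changes have come, the transition state is central. The two bonds at C4 can each be followed to the midpoint of their own change: O9-C4 reaches half of its change at 43% of the stretch of the path in which the bonds change, and C3-C4 reaches half of its change at 42% of that stretch. On the shape of the whole event, along the path the bonds change in one stage.

Beyond the top, the same triangle is worth a second look, now with attention to what holds C4 to the amide fragment: at 76% of the stretch of the path in which the bonds change the electronic energy at B3LYP-D3(BJ)/def2-SVP in the gas phase is 81.7 kcal/mol above the minimum at the reactant end of the path, with O9-C4 at 1.52 Å (bond order 0.82), C3-C4 at 1.97 Å (0.15).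

What remains is the height of the profile itself. The optimised saddle point corresponds to a barrier in electronic energy above the minimum at the reactant end of the path at B3LYP-D3(BJ)/def2-SVP in the gas phase that comes to 99.6 kcal/mol. A single-point energy on the same geometries yields a barrier in electronic energy above the minimum at the reactant end of the path at ωB97M-V/def2-TZVP//B3LYP-D3(BJ)/def2-SVP in the gas phase that comes to 98.0 kcal/mol.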